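Notes to self on one swapped group. The aldehyde `CC(=O)OC[CH:8]=[O:2]` brings C8 and O2 as its reacting pair, with an acetoxymethyl group on C8. The diene `O=[N+]([O-])/[CH:3]=[CH:5]/[CH:6]=[CH2:7]` has its reacting ends at C3 and C7: C7 is a bare methylene end and C3 carries the nitro group. The whole reaction as drawn is `O=[N+]([O-])/[CH:3]=[CH:5]/[CH:6]=[CH2:7].CC(=O)OC[CH:8]=[O:2]>>CC(=O)OC[C@@H:8]1[C@@H:3]([N+](=O)[O-])[CH:5]=[CH:6][CH2:7][O:2]1`. Put a hydrogen on C3 in place of the nitro group and the diene becomes `C=CC=C`, with the reaction `[CH2:3]=[CH:5][CH:6]=[CH2:7].CC(=O)OC[CH:8]=[O:2]>>CC(=O)OC[C@H:8]1[CH2:3][CH:5]=[CH:6][CH2:7][O:2]1`. That is the only difference between the two.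

Reading the drawing: C3-C8 forms and C7-O2 forms, and the new ring counts six atoms: C8, C3, C5, C6, C7 and O2. C5-C6 rises to a double bond, while C3-C5, C6-C7 and C8-O2 each drops to a single bond. The varied group sits directly on C3, an atom that gains a bond. The other new bond, C7-O2, sits at the opposite end of the diene.

Open questions. How high is the barrier with the nitro group, and how high with the hydrogen? Which new bond shows a change at the transition state, the one on C3 or the one at C7? What happens to the charge on C3?

Energies now. The setting: the setting, unless another is named: electronic energy, ωB97M-V/def2-TZVP//B3LYP-D3(BJ)/def2-SVP, the gas phase, with a barrier measured from the separated molecules. The members are compared by their exo transition states, and the endo ones are left out. In the calculation, from the hydrogen member to the nitro member the barrier in electronic energy above the separated molecules at ωB97M-V/def2-TZVP//B3LYP-D3(BJ)/def2-SVP in the gas phase goes down by 3.6 kcal/mol, from 25.9 kcal/mol to 22.3 kcal/mol. Beside that stands a second pair of numbers: the barrier in electronic energy above the separated molecules at B3LYP-D3(BJ)/def2-SVP in the gas phase for the nitro member, 14.2 kcal/mol, is lower than that for the hydrogen member, 19.9 kcal/mol.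

On to the saddle points, where charges are IAO charges and bond orders are Wiberg bond orders in the IAO basis, at B3LYP-D3(BJ)/def2-SVP. The optimised structures show lengths of 2.11 Å for C3-C8 and 1.94 Å for C7-O2 at the transition state of the nitro member and lengths of 2.09 Å for C3-C8 and 2.04 Å for C7-O2 at the transition state of the hydrogen member. Start at the varied atom, with C3-C8 and its partner atom: the two members are about the same in the C3-C8 distance and the charge on C8, all at the transition state. The charge on the varied atom comes next: the charge on C3 at the transition state of the hydrogen member, -0.30 e, is more negative than that at the transition state of the nitro member, -0.13 e. Then the opposite end of the diene, where the second new bond closes: C7-O2 at the transition state of the nitro member, 1.94 Å, is shorter than that bond at the transition state of the hydrogen member, 2.04 Å.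

Inside the nitro member, how do the two new bonds stand against each other? C3-C8 and C7-O2 are about equally far along at the transition state of the nitro member. Where does each saddle point sit on the path? The transition state is central in both members. And the end of the step: in the calculation, the reaction energy in electronic energy between the separate, relaxed molecules of the two sides at ωB97M-V/def2-TZVP//B3LYP-D3(BJ)/def2-SVP in the gas phase for the hydrogen member, -27.8 kcal/mol, and that for the nitro member, -27.4 kcal/mol, are about the same.

Which distance at the transition state goes along with the barrier in this pair?

In this pair the lower barrier in electronic energy above the separated molecules at ωB97M-V/def2-TZVP//B3LYP-D3(BJ)/def2-SVP in the gas phase goes with the shorter C7-O2 distance at the transition state.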